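`C[Si](C)(C)[N:2]=[N+:6]=[N-:8].CC(=O)O[CH:5]=[CH2:1]`

A trimethylsilyl group sits on N2, one of the two outer nitrogens of the azide, attached through a nitrogen-silicon bond. The other outer nitrogen, N8, carries no substituent, and N6 stands between them, bonded to N2 and to N8 alone. In the alkene, C5 bears an acetoxy group through the single-bonded oxygen of the ester, along with one hydrogen, while C1 is a methylene end with two hydrogens. The carbonyl group of the acetate stands one oxygen away from C5, and the three methyl groups stand one silicon away from N2. The reaction as drawn is `C[Si](C)(C)[N:2]=[N+:6]=[N-:8].CC(=O)O[CH:5]=[CH2:1]>>CC(=O)O[C@@H:5]1[N:2]([Si](C)(C)C)[N:6]=[N:8][CH2:1]1`. The step drawn here, read from left to right, is a 1,3-dipolar cycloaddition of an azide to an alkene.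

The azide is drawn with a formal positive charge on N6, a formal negative charge on N8, and double bonds between N2 and N6 and between N6 and N8. It brings three atoms to the new ring, N2, N6 and N8, and the alkene brings two, C5 and C1. Two bonds form. N2-C5 joins the silyl-bearing nitrogen to the acetoxy-bearing carbon, and N8-C1 joins the unsubstituted outer nitrogen to the methylene end. N2-N6 drops to a single bond, and C5-C1 drops to a single bond. The product is drawn without formal charges, with a double bond between N6 and N8. Its five-membered ring runs N2, N6, N8, C1, C5 and back to N2. In that ring N2 has three single bonds, to silicon, N6 and C5. C5 carries the acetoxy group, one hydrogen, N2 and C1, and it is drawn as a stereocentre of one configuration. The acetoxy and trimethylsilyl groups keep all their own bonds and end on adjacent ring atoms. At the saddle point the reacting atoms N2, N6, N8, C1 and C5 form a ring of five atoms. The path runs down from that saddle point to the complex of azide and alkene on one side and to the ring product on the other.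

A bond's progress is the share made of its change in Wiberg bond order from end to end of the path; the energies, electronic, in the gas phase, at B3LYP-D3(BJ)/def2-SVP, count from the complex of the two partners. 24.0 kcal/mol up to the saddle point, -16.8 kcal/mol from end to end of the path. The saddle point in numbers: N2-C5 2.11 Å (bond order 0.36) and N8-C1 2.06 Å (bond order 0.43). There the two forming bonds have come 39% of their way on the mean; in its class, 434 steps computed alike, the median is 35% and eight of ten lie between 26% and 39%: this step lies at the upper edge of that span, within a point of its end. Cut in two at their median reaction energy, -21.0 kcal/mol, these steps part so: the more downhill half has its saddle points at a median of 34%, the other half at 37%: in this class the bonds have come less far at the saddle points of the more downhill steps; this step is of the less downhill half. Its class beside two others computed alike, in the order of their median reaction energies; each gives that median and the median of how far the bonds have come at the saddle points: 46 steps of the kind a 1,3-dipolar cycloaddition of a nitrile ylide to an alkyne: -91.5 kcal/mol, 16%; this step's own class, 434 steps: -21.0 kcal/mol, 35%; 46 steps of the kind a 1,3-shift of a silyl group from nitrogen to oxygen: +9.2 kcal/mol, 51%. Within 9 points of the median of this step's class: there lie eight of ten or more of its steps, and so much a next step of the class has to allow for; less far the more downhill that next step is.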